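Student: I have a barrier for the hydrogen shift in this cyclopentadiene, but how much does that number depend on the level at which it is taken?

Tutor: Start with the drawing, `CC(=O)OC[C@H:8]1[CH:4]=[CH:5][CH:2]=[CH:3]1>>CC(=O)OC[C:8]1=[CH:4][CH:5]=[CH:2][CH2:3]1`. The reactant `CC(=O)OC[CH:8]1[CH:4]=[CH:5][CH:2]=[CH:3]1` has a five-membered carbon ring. C8 is the one saturated ring carbon. It carries H8 and the methylene group that leads to the acetate ester. On either side of C8 sit C4 and C3, each the end of a double bond, and C5 and C2 join the two double bonds across the back of the ring.

Now follow the hydrogen. H8-C8 breaks and H8-C3 forms, so the hydrogen moves from one ring carbon to its neighbour. C3 becomes the saturated carbon, and the double bonds have to move round. C8-C4 rises to a double bond and C5-C2 rises to a double bond. C4-C5 drops to a single bond and C2-C3 drops to a single bond. In the product `CC(=O)OCC1=CC=CC1` the acetoxymethyl group stands on a carbon of the diene. One bond forms, one breaks, and the acetate itself is untouched.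

That leaves the questions you asked. How high is the barrier, and by how much does the number differ from one level to another?

The saddle point and the minima on both sides were optimised at B3LYP-D3(BJ)/def2-SVP; every other level is a single point on those geometries. A word on convention: energies are given in electronic energy at B3LYP-D3(BJ)/def2-SVP in the gas phase, unless something else is named, and a barrier is counted from the reactant at its lowest located minimum.

For the whole set of levels, on the geometries optimised at B3LYP-D3(BJ)/def2-SVP, the saddle point's and those of the minima on both sides, the barrier in electronic energy above the reactant at its lowest located minimum in the gas phase comes to 24.4 kcal/mol at B3LYP-D3(BJ)/def2-SVP, 26.8 kcal/mol at B3LYP/6-31G(d), 27.2 kcal/mol at B3LYP-D3(BJ)/6-31G(d) and 25.1 kcal/mol at ωB97X-D/def2-TZVP.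

Take the shifts one by one, beginning with the two levels that share a basis set. Set against B3LYP-D3(BJ)/def2-SVP, B3LYP/6-31G(d)//B3LYP-D3(BJ)/def2-SVP raises the barrier, counted from the reactant at its lowest located minimum, by 2.5 kcal/mol, both in electronic energy in the gas phase. With the dispersion term included, set against B3LYP-D3(BJ)/def2-SVP, B3LYP-D3(BJ)/6-31G(d)//B3LYP-D3(BJ)/def2-SVP raises the barrier, counted from the reactant at its lowest located minimum, by 2.9 kcal/mol, both in electronic energy in the gas phase. For the remaining level, set against B3LYP-D3(BJ)/def2-SVP, ωB97X-D/def2-TZVP//B3LYP-D3(BJ)/def2-SVP moves the barrier, counted from the reactant at its lowest located minimum, by 0.7 kcal/mol, which counts as about the same, both in electronic energy in the gas phase.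

What about the energy of the step from reactant to product? At the geometry's own level the calculation finds a -2.8 kcal/mol reaction energy in electronic energy between the separate, relaxed molecules of the two sides at B3LYP-D3(BJ)/def2-SVP in the gas phase. The next level yields a -3.0 kcal/mol reaction energy in electronic energy between the separate, relaxed molecules of the two sides at B3LYP/6-31G(d)//B3LYP-D3(BJ)/def2-SVP in the gas phase. Its dispersion-corrected counterpart has a -2.9 kcal/mol reaction energy in electronic energy between the separate, relaxed molecules of the two sides at B3LYP-D3(BJ)/6-31G(d)//B3LYP-D3(BJ)/def2-SVP in the gas phase. The last single point comes out as a -2.3 kcal/mol reaction energy in electronic energy between the separate, relaxed molecules of the two sides at ωB97X-D/def2-TZVP//B3LYP-D3(BJ)/def2-SVP in the gas phase.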